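The step as drawn is `COC/[C:6](=[CH:8]/[CH-:2][N+:9](C)=[CH2:1])[CH3:3]>>COC[C:6](/[CH:8]=[CH:2]\[N:9](C)[CH3:1])=[CH2:3]`. What sits on the reacting atoms? On the left, C3 is a methyl carbon on C6, and it holds H3. C6 also carries a methoxymethyl group and is double-bonded to C8. C8 is joined to C2, which bears the formal negative charge. C2 is bonded to N9, which bears the formal positive charge and a methyl group, and N9 is double-bonded to the methylene end, C1.

Which bonds must change? H3-C3 breaks and H3-C1 forms. The chain from C3 through C6, C8, C2 and N9 to C1 holds six atoms. In the drawn product, C3-C6 rises to a double bond, C8-C2 rises to a double bond, C6-C8 drops to a single bond and N9-C1 drops to a single bond. N9 then carries two methyl groups and the formal charges are gone. The step drawn here, read from left to right, is a [1,6] shift of hydrogen from a methyl group, cis to the dipole on the far carbon of the vinyl group, to the methylene end of a vinyl azomethine ylide, giving an N-methyl-1-aminodiene.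

The saddle point and the minima on both sides were optimised at B3LYP-D3(BJ)/def2-SVP in the gas phase. Each other level named below is a single-point calculation on those optimised structures.

What does it cost to carry H3 from C3 to C1? Here the level is B3LYP-D3(BJ)/def2-SVP in the gas phase, energies are told in electronic energy and a barrier is measured from the reactant at its lowest located minimum, save where something else is named. For this shift the calculation arrives at a barrier that comes to 8.3 kcal/mol in electronic energy above the reactant at its lowest located minimum at B3LYP-D3(BJ)/def2-SVP in the gas phase.

What does a second basis set give for this saddle point? Single-point energies on those geometries bring a barrier that comes to 8.2 kcal/mol in electronic energy above the reactant at its lowest located minimum at B3LYP-D3(BJ)/6-31G(d)//B3LYP-D3(BJ)/def2-SVP in the gas phase.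

And a second functional, with the original basis set? Its single-point energies on the same geometries bring a barrier that comes to 6.7 kcal/mol in electronic energy above the reactant at its lowest located minimum at PBE0-D3(BJ)/def2-SVP//B3LYP-D3(BJ)/def2-SVP in the gas phase.

How does the aminodiene stand against the ylide? The optimised minima give a reaction energy that comes to -17.6 kcal/mol in electronic energy between the reactant and the product, each at its lowest located minimum at B3LYP-D3(BJ)/def2-SVP in the gas phase. With the second basis set comes a reaction energy that comes to -18.9 kcal/mol in electronic energy between the reactant and the product, each at its lowest located minimum at B3LYP-D3(BJ)/6-31G(d)//B3LYP-D3(BJ)/def2-SVP in the gas phase. With the second functional comes a reaction energy that comes to -18.0 kcal/mol in electronic energy between the reactant and the product, each at its lowest located minimum at PBE0-D3(BJ)/def2-SVP//B3LYP-D3(BJ)/def2-SVP in the gas phase.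

How large is the shift in the barrier at each level, set against the level of the optimisation? For the second basis set, going from B3LYP-D3(BJ)/def2-SVP to B3LYP-D3(BJ)/6-31G(d)//B3LYP-D3(BJ)/def2-SVP, in electronic energy in the gas phase, moves the barrier, counted from the reactant at its lowest located minimum, by 0.1 kcal/mol: the two values count as about the same. For the second functional, going from B3LYP-D3(BJ)/def2-SVP to PBE0-D3(BJ)/def2-SVP//B3LYP-D3(BJ)/def2-SVP, in electronic energy in the gas phase, lowers the barrier, counted from the reactant at its lowest located minimum, by 1.6 kcal/mol.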